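`C[CH2:3][O:6]N[N:9]=[O:1]`

Two bonds carry this step: C3-N9 forms and C3-O6 breaks. In the reactant `C[CH2:3][O:6]N[N:9]=[O:1]` the methylene carbon C3 of the ethyl group is attached to the oxygen O6, which is bonded in turn to an amine nitrogen bearing one hydrogen, and that nitrogen is bonded to N9 of the nitroso group, whose oxygen is O1. In the product `C[CH2:3][N+:9](N[O-:6])=[O:1]` the same ethyl group stands on N9. The chain from O6 through the amine nitrogen to N9 is kept as drawn, so the ethyl group passes from one end of a three-atom unit to the other. As drawn, O6 ends with a formal negative charge and N9 with a formal positive charge, while reactant and product are each neutral overall. N9 is drawn with a double bond to O1 on both sides of the arrow. The whole change is written `C[CH2:3][O:6]N[N:9]=[O:1]>>C[CH2:3][N+:9](N[O-:6])=[O:1]`.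

The structures tell which atoms exchange partners; they do not tell what the exchange costs. How high does the saddle point lie above the reactant minimum? How does the product minimum, with its two formal charges, stand in energy against the reactant minimum? And how does each of these numbers depend on the level at which the energy is evaluated?

The saddle point and the minima on both sides of it were optimised at one level only, and each further level is a single point on those same structures. As a convention, what follows is electronic energy at B3LYP-D3(BJ)/def2-SVP in the gas phase wherever nothing else is named, with each barrier counted from the minimum at the reactant end of the path. For the migration of the ethyl group the geometry's own level yields a barrier in electronic energy above the minimum at the reactant end of the path at B3LYP-D3(BJ)/def2-SVP in the gas phase that comes to 51.8 kcal/mol. Between reactant and product it yields a 0.8 kcal/mol reaction energy in electronic energy between the minima at the two ends of the path at B3LYP-D3(BJ)/def2-SVP in the gas phase.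

The next level to consult keeps the basis set and leaves out the dispersion term. There the calculation finds a barrier in electronic energy above the minimum at the reactant end of the path at B3LYP/def2-SVP//B3LYP-D3(BJ)/def2-SVP in the gas phase that comes to 52.8 kcal/mol. The two minima are separated by a 1.7 kcal/mol reaction energy in electronic energy between the minima at the two ends of the path at B3LYP/def2-SVP//B3LYP-D3(BJ)/def2-SVP in the gas phase.

Two levels with the triple-zeta basis set remain. One of them assigns the saddle point a barrier in electronic energy above the minimum at the reactant end of the path at M06-2X/def2-TZVP//B3LYP-D3(BJ)/def2-SVP in the gas phase that comes to 63.6 kcal/mol. As for the shift, set against B3LYP-D3(BJ)/def2-SVP, M06-2X/def2-TZVP//B3LYP-D3(BJ)/def2-SVP raises the barrier, counted from the minimum at the reactant end of the path, by 11.8 kcal/mol, both in electronic energy in the gas phase. The reaction energy appears here as a 7.6 kcal/mol reaction energy in electronic energy between the minima at the two ends of the path at M06-2X/def2-TZVP//B3LYP-D3(BJ)/def2-SVP in the gas phase.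

The other has a barrier in electronic energy above the minimum at the reactant end of the path at ωB97M-V/def2-TZVP//B3LYP-D3(BJ)/def2-SVP in the gas phase that comes to 60.5 kcal/mol. For product against reactant it has a 7.7 kcal/mol reaction energy in electronic energy between the minima at the two ends of the path at ωB97M-V/def2-TZVP//B3LYP-D3(BJ)/def2-SVP in the gas phase. As for its shift, set against B3LYP-D3(BJ)/def2-SVP, ωB97M-V/def2-TZVP//B3LYP-D3(BJ)/def2-SVP raises the barrier, counted from the minimum at the reactant end of the path, by 8.7 kcal/mol, both in electronic energy in the gas phase.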